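Can you walk me through this reaction, from the reactant end of the path to the product end?

Gladly, and we will take it slowly. We begin at the reactant end, with the reaction as drawn: `N#Cc1ccc([N:8]=[N+:9]=[N-:7])cc1.O=C(C(F)(F)F)[CH:4]=[CH2:6]>>N#Cc1ccc([N:8]2[N:9]=[N:7][CH2:6][C@@H:4]2C(=O)C(F)(F)F)cc1`. As drawn, from left to right, this step is a 1,3-dipolar cycloaddition of an azide to an alkene.

Look at the left side. The azide `N#Cc1ccc([N:8]=[N+:9]=[N-:7])cc1` has a chain of three nitrogens: N8 sits on the benzene ring, N9 stands in the middle with the formal plus charge, and N7 at the open end carries the formal minus charge. The ring also bears a cyano group, at the position opposite N8. The alkene `O=C(C(F)(F)F)[CH:4]=[CH2:6]` has its double bond between C4 and C6. C4 bears one hydrogen and the carbonyl group, whose carbon holds a trifluoromethyl group; C6 is a methylene end.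

Now the right side. The product `N#Cc1ccc([N:8]2[N:9]=[N:7][CH2:6][C@@H:4]2C(=O)C(F)(F)F)cc1` holds a five-membered ring of three nitrogens and two carbons. Reading round that ring, N8 is joined to N9, N9 to N7, N7 to C6, C6 to C4, and C4 back to N8. Two bonds form: N8-C4 and N7-C6. Each end of the nitrogen chain is then bonded to one carbon of the former double bond. C4-C6 drops to a single bond, and N8-N9 drops to a single bond as well. The carbonyl group, the cyano group and the benzene ring are drawn alike on both sides.

From here on we need the calculation. Unless the sentence names something else, read every energy as electronic energy at B3LYP-D3(BJ)/def2-SVP in the gas phase and every barrier as measured from the complex of the two partners. The bond orders are of Wiberg's kind, in the IAO basis. The path has a single stage.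

Take the atom pairs N8 with C4 and N7 with C6: the point at 4% of the stretch of the path in which the bonds change has an electronic energy at B3LYP-D3(BJ)/def2-SVP in the gas phase of 7.3 kcal/mol above the complex of the two partners, with 2.58 Å for N8-C4 (bond order 0.05), 2.52 Å for N7-C6 (0.07).

Where does the transition state lie on this stretch? The transition state comes at 46% of the stretch of the path in which the bonds change. Judged by how far the bond changes have come at the transition state, 39% on average (under 40% early, over 60% late), the transition state is early; the per cent of the stretch says where it lies on the way, which is another measure.

And how high is it? The calculation finds a barrier that comes to 17.8 kcal/mol in electronic energy above the complex of the two partners at B3LYP-D3(BJ)/def2-SVP in the gas phase. Next to that figure stands a barrier that comes to 22.4 kcal/mol in electronic energy above the complex of the two partners at ωB97M-V/def2-TZVP//B3LYP-D3(BJ)/def2-SVP in the gas phase.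

What do N8-C4 and N7-C6 look like at the top of the barrier? The point at 46% of the stretch of the path in which the bonds change has an electronic energy at B3LYP-D3(BJ)/def2-SVP in the gas phase of 17.8 kcal/mol above the complex of the two partners, with 2.21 Å for N8-C4 (bond order 0.29), 1.95 Å for N7-C6 (0.48).

Now N8-C4 and N7-C6 once more: the point at 76% of that stretch has an energy of 7.4 kcal/mol, with 1.91 Å for N8-C4 (bond order 0.62), 1.56 Å for N7-C6 (0.89). The point at 76% of that stretch is not the path's end: its energy stands 23.1 kcal/mol above the minimum at the product end of the path. Overall the path has a reaction energy of -15.7 kcal/mol in electronic energy between the minima at the two ends of the path at B3LYP-D3(BJ)/def2-SVP in the gas phase.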